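The bonds to be made and broken stand in `Cc1ccc[n:3]c1.C[C:4](=[O:9])[O:8][OH:2]>>Cc1ccc[n+:3]([O-:2])c1.C[C:4]([OH:9])=[O:8]`: N3-O2 and H2-O9 form, O2-H2 and O2-O8 break.

As drawn, from left to right, this step is an oxidation of a pyridine at nitrogen to its N-oxide by a peracid.

What are the two molecules on the left? `Cc1ccc[n:3]c1` is a pyridine ring of five carbons and N3, with a methyl group on the ring carbon two bonds from N3. N3 carries no hydrogen and no formal charge. `C[C:4](=[O:9])[O:8][OH:2]` is the peracid: C4 carries a methyl group, a double bond to O9 and a single bond to O8, and the chain runs on from O8 to O2 and ends at H2.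

What are the two molecules on the right? `Cc1ccc[n+:3]([O-:2])c1` is a pyridine ring whose N3 bears a formal positive charge and is bonded to O2, which bears a formal negative charge and has no further bond. `C[C:4]([OH:9])=[O:8]` is acetic acid: C4 carries a methyl group, a double bond to O8 and a single bond to O9, and O9 carries the former H2.

What happens at the reacting atoms as drawn? O2 passes from O8 to N3, and H2 passes from O2 to O9. O8-C4 rises to a double bond, and C4-O9 drops to a single bond.

One set of geometries, optimised at B3LYP-D3(BJ)/def2-SVP, serves both levels; electronic energies in the gas phase are used throughout; reaction energies are differences between the separate, relaxed molecules of the two sides. This step's reaction energy is -26.1 kcal/mol at B3LYP-D3(BJ)/def2-SVP and -22.1 kcal/mol at ωB97M-V/def2-TZVP; the shift is +4.0 kcal/mol. Among the 58 steps counted for this class, the median shift is +4.1 kcal/mol, with eight of ten between +3.8 kcal/mol and +5.0 kcal/mol; among those counted, this step lies inside that span. For a further step in this class, the class's rule gives its reaction energy at ωB97M-V/def2-TZVP as the one at B3LYP-D3(BJ)/def2-SVP plus 4.1 kcal/mol, give or take 0.9 kcal/mol (how far the span above reaches from its median); what the margin covers is the shift's spread among the counted steps, not the error of either level. For this step the rule yields -26.1 kcal/mol plus 4.1 kcal/mol, that is -22.0 kcal/mol; the calculation at ωB97M-V/def2-TZVP has -22.1 kcal/mol, 0.1 kcal/mol away, inside the margin.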